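`N#C/[CH:2]=[CH:3]\[CH2:8][O:6][CH:4]=[CH2:9]`

The ring in which the bonds change has six atoms at the transition state, a chair made of C2, C3, C8, O6, C4 and C9, and the reaction that passes through it is `N#C/[CH:2]=[CH:3]\[CH2:8][O:6][CH:4]=[CH2:9]>>N#C[C@H:2]([CH2:9][CH:4]=[O:6])[CH:3]=[CH2:8]`. This is a Claisen rearrangement of an allyl vinyl ether.

Read the starting material from one end to the other. C9 is the methylene end of a vinyl group and is doubly bonded to C4. C4 carries O6, the ether oxygen. O6 is tied to C8, a methylene carbon, and C8 is tied to C3. C3 is doubly bonded to C2, and C2 carries the cyano group, drawn cis to C8 across that double bond. These six atoms lie in one open chain, with a double bond at each end and O6-C8 as the bond in the middle.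

Now look at the two ends of the chain, C9 and C2. They are apart in the starting material and bonded in the product. One new bond forms, C9-C2, and one breaks, O6-C8. Those are the two changes that alter what is joined to what. The other four bonds keep their partners and change order. C4-O6 rises to a double bond, which gives a carbonyl oxygen on C4, the aldehyde carbon. C9-C4 drops to a single bond. C8-C3 rises to a double bond, and C8 becomes the methylene end of a new vinyl group. C3-C2 drops to a single bond.

The product is again an open chain. C2 carries four different things: a hydrogen, the cyano group, the new vinyl group through C3, and C9, which is bonded to the aldehyde carbon C4. C2 was a carbon of a double bond and is now a stereocentre. The cyano group stays on C2, and none of its bonds is among those that change. The oxygen starts bonded to two carbons and finishes bonded to one.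

What does this step cost?

Each number in a solvent rests on single points at the gas-phase geometries, in electronic energy at B3LYP-D3(BJ)/def2-SVP, and is set against the gas phase; the barrier is counted from the minimum at the reactant end of the path; up to 0.5 kcal/mol counts as about the same.

The calculation gives the step a barrier of 27.4 kcal/mol in the gas phase.

None of the four media moves the barrier by more than 0.5 kcal/mol: acetonitrile down 0.3 in the conductor-like model and 0.0 in SMD, toluene down 0.1 and down 0.1: all four count as about the same as in the gas phase.

By charge is meant the IAO charge.

The labelled atoms are, as drawn, C2, C3, C4, O6, C8 and C9, the six atoms of the chain: at them C9-C2 forms, O6-C8 breaks, C4-O6 and C8-C3 rise to double bonds, and C9-C4 and C3-C2 drop to single bonds.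

The labelled atoms bear 0.18 e more charge, whatever its sign, at the transition state than at the reactant end of the path.

Of every 100 of the 2,962 steps computed alike whose labelled atoms bear over 0.10 e more charge, signs aside, at the transition state, acetonitrile in the conductor-like model lowers the barrier in 71, leaves it about the same in 20 and raises it in 9: this step is one of the 20 with about the same barrier; in SMD acetonitrile leaves this step's barrier about the same.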